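Student: When someone quotes the barrier for `C[c:3]1[n:9][cH:7][cH:2][n:6][n:11]1` reacting with `[CH2:4]=[C:1](C)C1CC1`, which number is that?

Tutor: Start with the bonds. Two new bonds have to form: C3-C1 and C2-C4. No bond breaks as drawn, and every other change is a change of order. On the alkene, C1-C4 drops to a single bond. In the ring, C3-N11 drops to a single bond, N6-C2 drops to a single bond, C3-N9 drops to a single bond and C7-C2 drops to a single bond. N11-N6 rises to a double bond, and N9-C7 rises to a double bond. In the product, C3 and C2 are joined by three bridges of two atoms each: N9 and C7, N11 and N6, C1 and C4.

Now the energy. How high does the saddle point of this step stand? From where is that height counted? And how far does the number move when the same geometries are taken to another level of theory?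

Before any number, one convention: what follows is electronic energy at ωB97M-V/def2-TZVP on geometries from B3LYP-D3(BJ)/def2-SVP in the gas phase wherever nothing else is named, with each barrier counted from the separated molecules. On that footing, this step carries a 22.9 kcal/mol barrier in electronic energy above the separated molecules at ωB97M-V/def2-TZVP//B3LYP-D3(BJ)/def2-SVP in the gas phase.

That zero is one of two. Where else can the count begin? The same saddle point also carries a 28.8 kcal/mol barrier in electronic energy above the complex of the two partners at ωB97M-V/def2-TZVP//B3LYP-D3(BJ)/def2-SVP in the gas phase.

How far apart do the two zeros lie on the geometries' own level? Counted from the complex of the two partners the barrier in electronic energy at B3LYP-D3(BJ)/def2-SVP in the gas phase is 7.8 kcal/mol higher than counted from the separated molecules. Keep basis-set superposition in mind: with a double-zeta basis, partners that sit close use each other's basis functions, so the complex and the saddle point both come out a few kcal/mol too low relative to the separated molecules.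

Now hold the structures still and vary the level alone. With the saddle point and the minima on both sides kept as optimised at B3LYP-D3(BJ)/def2-SVP, the barrier in electronic energy above the separated molecules in the gas phase comes to 18.4 kcal/mol at B3LYP-D3(BJ)/def2-SVP, 18.1 kcal/mol at B3LYP-D3(BJ)/6-31G(d), 19.5 kcal/mol at M06-2X/6-311+G(d,p), 24.6 kcal/mol at ωB97X-D/def2-TZVP and 22.9 kcal/mol at ωB97M-V/def2-TZVP.

Each of those can be set against the level that produced the geometries. Taking them in turn, in electronic energy in the gas phase, the change from B3LYP-D3(BJ)/def2-SVP to B3LYP-D3(BJ)/6-31G(d)//B3LYP-D3(BJ)/def2-SVP moves the barrier, counted from the separated molecules, by 0.3 kcal/mol, which counts as about the same. Next, in electronic energy in the gas phase, the change from B3LYP-D3(BJ)/def2-SVP to M06-2X/6-311+G(d,p)//B3LYP-D3(BJ)/def2-SVP raises the barrier, counted from the separated molecules, by 1.1 kcal/mol. Last, in electronic energy in the gas phase, the change from B3LYP-D3(BJ)/def2-SVP to ωB97X-D/def2-TZVP//B3LYP-D3(BJ)/def2-SVP raises the barrier, counted from the separated molecules, by 6.2 kcal/mol.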